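I read the drawing first: `C[C@@H:5]1[O:3][C:8](=O)[CH2:7][CH:6]=[C:9]1Oc1ccccc1>>C/[CH:5]=[C:9](\Oc1ccccc1)[CH:6]=[CH2:7].O=[C:8]=[O:3]`. C5 carries a methyl group and a hydrogen, and it sits next to C9. C9 carries the phenoxy group. C8 is the carbonyl carbon, with O3 on one side and the methylene C7 on the other.

As drawn, from left to right, this step is a retro-hetero-Diels-Alder loss of carbon dioxide from a 3,6-dihydro-2-pyranone to a diene.

The ring of the reactant has six atoms. Two bonds break: C7-C8 and C5-O3. C6-C9 drops to a single bond. C9-C5 rises to a double bond. C7-C6 rises to a double bond too. O3-C8 gains double-bond character.

From these structures one would expect a single cyclic transition state and no intermediate. The forecaster reasoned that C5-O3 should be the weaker of the two breaking bonds. It argued that the methyl group on C5 and the oxygen of the phenoxy group should stabilise positive character growing from C5 through C9 to C6, but was probably mistaken about the oxygen, which sits on the middle carbon of that allyl unit and so cannot take up the charge by resonance. It expected O3 to keep the negative charge inside the departing carboxylate-like fragment. The forecaster thought that C7-C8 would have less to gain from early stretching. C5-O3 should therefore run clearly ahead of C7-C8 on one unbroken path. The forecaster judged the reaction energy to be roughly balanced, so the transition state should sit near the middle of the path. The forecaster reasoned that this donor-assisted unevenness should lower the barrier somewhat against a symmetric case.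

I take the path now, from the reactant end. Energies are given in electronic energy at B3LYP-D3(BJ)/def2-SVP in the gas phase, unless something else is named, and a barrier is counted from the minimum at the reactant end of the path. For the bonds, charges are IAO charges and bond orders are Wiberg bond orders in the IAO basis. I fix my eye on C7-C8 and C5-O3. 1% into the stretch of the path in which the bonds change, the electronic energy at B3LYP-D3(BJ)/def2-SVP in the gas phase stands at 11.4 kcal/mol above the minimum at the reactant end of the path; C7-C8 is 1.53 Å long (bond order 0.94), C5-O3 is 1.59 Å long (0.83).

Where does the transition state lie? The transition state comes at 52% of the stretch of the path in which the bonds change. The blind forecast that the transition state would be central holds: judged by how far the bond changes have come, the transition state is central.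

How high does the path stand there? The calculation gives a barrier of 33.8 kcal/mol in electronic energy above the minimum at the reactant end of the path at B3LYP-D3(BJ)/def2-SVP in the gas phase. Beside that stands a barrier of 40.4 kcal/mol in electronic energy above the minimum at the reactant end of the path at ωB97M-V/def2-TZVP//B3LYP-D3(BJ)/def2-SVP in the gas phase. On the height, the blind forecast of 34.0 kcal/mol for the barrier in electronic energy above the minimum at the reactant end of the path at B3LYP-D3(BJ)/def2-SVP in the gas phase came out 0.2 kcal/mol too high, which counts as a hit.

Do the two bonds change together or one after the other? The blind forecast that C5-O3 would change before C7-C8 along the path holds: along the path C5-O3 changes before C7-C8. I note the two marks on the stretch. C5-O3 is half changed at 39% of the stretch of the path in which the bonds change, and C7-C8 is half changed at 63% of that stretch. At the transition state, C7-C8 is less advanced than C5-O3.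

The shape of the path remains. The blind forecast that the path would run in one stage holds: along the path the bonds change in one stage.

I go back to C7-C8 and C5-O3 once more. 99% into the stretch of the path in which the bonds change, the electronic energy at B3LYP-D3(BJ)/def2-SVP in the gas phase stands at 14.4 kcal/mol above the minimum at the reactant end of the path; C7-C8 is 2.38 Å long (bond order 0.08), C5-O3 is 2.50 Å long (0.02). At 99% of that stretch the path is not yet at its end: the energy there lies 17.9 kcal/mol above the minimum at the product end of the path. The step has a -3.5 kcal/mol reaction energy in electronic energy between the minima at the two ends of the path at B3LYP-D3(BJ)/def2-SVP in the gas phase.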